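`C/[N:3]=[C:4](C(F)(F)F)/[CH:8]=[CH:7]\[O:2][SiH:5](C)C>>C[N:3](/[C:4](C(F)(F)F)=[CH:8]\[CH:7]=[O:2])[SiH:5](C)C`

`C/[N:3]=[C:4](C)/[CH:8]=[CH:7]\[O:2][SiH:5](C)C>>C[N:3](/[C:4](C)=[CH:8]\[CH:7]=[O:2])[SiH:5](C)C`

The pair shown is made of two reactions of a single class: each time, from left to right as drawn, a 1,5-shift of a silyl group from oxygen to nitrogen.

The trifluoromethyl member and the methyl member share one chain of atoms, running from N3 through C4, C8 and C7 to O2, and one silyl group, whose silicon atom Si5 carries two methyl groups and a hydrogen. A further methyl group stands on N3 in both. On the left-hand side of each reaction stands an imine that carries a silyl enol ether. On the right-hand side stands an enamine with silicon on its nitrogen, and the chain ends in an aldehyde, with C7 as the carbonyl carbon and O2 as the carbonyl oxygen. For both members, N3-Si5 forms and O2-Si5 breaks. C4-C8 rises to a double bond, and so does C7-O2. N3-C4 drops to a single bond, and so does C8-C7. The one group that is changed is the substituent on C4: a trifluoromethyl group in the trifluoromethyl member, a methyl group in the methyl member. On each side it sits on C4, an atom whose bonds change, and the neighbours of C4 in the chain are N3 and C8.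

Either member's reaction energy is a difference between the reactant and the product, each at its lowest located minimum: right-hand side less left-hand side; reactants and products keep the structures optimised at B3LYP-D3(BJ)/def2-SVP, where their harmonic frequencies are computed as well; a difference of 1.0 kcal/mol or less is too close to call; above that, the lower reaction energy is the more negative or less positive one; the reaction energies compared come from the single level B3LYP-D3(BJ)/def2-SVP, for the gas phase; free energy is meant at 298.15 K, with each molecule as an ideal gas at 1 atm. In electronic energy the trifluoromethyl member shows a reaction energy of 0.3 kcal/mol, the methyl member one of 2.0 kcal/mol; the difference comes to 1.7 kcal/mol, and the lower value belongs to the trifluoromethyl member. The trifluoromethyl member has a reaction energy of 2.8 kcal/mol in free energy, the methyl member one of 3.8 kcal/mol: too close to call, the difference being 1.0 kcal/mol. Subtracting the trifluoromethyl member's reaction energy from the methyl member's gives the energy of a formal exchange: the methyl member's reaction forwards, the trifluoromethyl member's backwards. The shifts from electronic energy to free energy are +2.5 kcal/mol (the trifluoromethyl member) and +1.8 kcal/mol (the methyl member); with its sign, the difference is +1.7 kcal/mol before and +1.0 kcal/mol after the change, 0.7 kcal/mol apart. For this class the count runs over 32 pairs, which draw on 35 reactions: one reaction energy shifts by 1.3 kcal/mol and a pair's difference by 0.2 kcal/mol (median sizes); in eight pairs out of ten the difference changes by 0.6 kcal/mol at most; 20 pairs can be ranked in electronic energy, and in free energy the ranking is unchanged in 17, reversed in none and lost, as too close, in 3; the pairs counted for the class include this pair. In the case of one more pair from this class, the difference in free energy can be put equal to the one in electronic energy, a rule that is off by 0.6 kcal/mol or less eight times out of ten; in 17 of the 20 ranked pairs the lower member stays the same; single reaction energies are shifted at least twice as much, 1.3 kcal/mol against 0.2 kcal/mol in the median; whether the harmonic treatment is right in itself, these counts do not say. This pair: a change of 0.7 kcal/mol in the difference, outside the 0.6 kcal/mol that covers eight pairs in ten; and a ranking is possible in electronic energy (the trifluoromethyl member lower) but not in free energy.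

How often such an estimate holds was counted on some computed cases of the class; for further cases it may hold less often.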